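The forecaster could see the drawn structures, the bonds that change, the level and the medium; it could see no number of the calculation. The reaction as drawn is `O=[c:3]1[o:5][n:8][c:7](-[c:9]2ccc(C(F)(F)F)o2)[o:1]1>>O=[C:3]=[O:5].FC(F)(F)c1cc[c:9]([N:8]=[C:7]=[O:1])o1`. As drawn, from left to right, this step is a loss of carbon dioxide from a dioxazolone to an isocyanate (the Lossen type).

What can anyone read off this drawing? The ring has five atoms: C3, O5, N8, C7 and O1. C3 carries an exocyclic oxygen. C7 carries the furan ring through C9, and a trifluoromethyl group stands at the far end of that furan. On the way to the products C9-N8 forms, and C9-C7, N8-O5 and C3-O1 break. C3 leaves with O5 and the exocyclic oxygen as carbon dioxide, and N8, C7 and O1 stay behind on the furan as the isocyanate.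

Three things have to be known: the height of the climb, the lengths of the changing bonds at the transition state, and where that transition state sits between the two ends. The forecaster reasoned that a stable ring must be opened at a weak but still covalent nitrogen-oxygen bond. It reasoned that a carbon-carbon bond must also be cleaved with only partial compensation from the forming carbon-nitrogen bond. The forecaster inferred a figure for the barrier from these two costs. The forecaster expected cleavage of N8-O5 to lead the event and that bond to be strongly stretched at the transition state. It expected C9-C7 to be only beginning to lengthen, with C9 bridging between C7 and N8. The forecaster reasoned that one bond far along and a migration still in progress would make the transition state central.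

Is there a single saddle point to measure at all? The optimised transition state has a single imaginary frequency of 414i cm-1. The path runs in one stage.

How high, then, is the climb? The level is ωB97X-D/def2-TZVP//B3LYP-D3(BJ)/def2-SVP in the gas phase and the energies are given in free energy (harmonic, 1 M), unless something else is named; a barrier is counted from the reactant at its lowest located minimum. Keeping the structures of the saddle point and of the minima on both sides as B3LYP-D3(BJ)/def2-SVP gave them, the barrier in free energy (harmonic, 1 M) above the reactant at its lowest located minimum in the gas phase is 36.7 kcal/mol at B3LYP-D3(BJ)/def2-SVP, 47.0 kcal/mol at M06-2X/6-31G(d), 41.5 kcal/mol at PBE0-D3(BJ)/def2-TZVP, 43.6 kcal/mol at ωB97X-D/def2-SVP and 40.5 kcal/mol at ωB97X-D/def2-TZVP. The blind forecast of 36.0 kcal/mol for the barrier in free energy (harmonic, 1 M) above the reactant at its lowest located minimum at ωB97X-D/def2-TZVP//B3LYP-D3(BJ)/def2-SVP in the gas phase lies 4.5 kcal/mol under the calculated value.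

How do the two ends of the path compare? The account closes with a reaction energy in free energy (harmonic, 1 M) between the separate, relaxed molecules of the two sides at ωB97X-D/def2-TZVP//B3LYP-D3(BJ)/def2-SVP in the gas phase that comes to -58.3 kcal/mol.

Now the geometry, beginning with the bond that ties the furan to the ring. At the start stands C9-C7 at 1.44 Å at the reactant end of the path, and next comes C9-C7 at 1.50 Å at the transition state. The forecast of 1.66 Å for C9-C7 is 0.16 Å longer than the calculated value.

What of the nitrogen-oxygen bond? The reactant gives N8-O5 at 1.40 Å at the reactant end of the path, and the saddle point gives N8-O5 at 1.90 Å at the transition state. The forecast of 1.95 Å for N8-O5 is 0.05 Å longer than the calculated value and counts as a hit.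

Two further distances complete the picture of the saddle point: C3-O1 at 2.12 Å and C9-N8 at 2.11 Å.

Lengths alone leave one question open: how far has each bond come on its way from one side to the other? By bond order is meant the Wiberg bond order in the IAO basis, by charge the IAO charge, at B3LYP-D3(BJ)/def2-SVP. N8-O5 has covered 63% of the way to its product bond order at the transition state, and C3-O1 has covered 79% of the way to its product bond order. The forecast that cleavage of N8-O5 would lead the event does not hold: cleavage of C3-O1 is further along. For the migrating carbon, C9-N8 has covered 15% of the way to its product bond order, and C9-C7 has covered 18% of the way to its product bond order. The four changes carry a synchronicity of 0.58 at the transition state. On average the four forming and breaking bonds stand at 44% of their change in bond order at the transition state. The blind forecast that the transition state would be central holds: the transition state is central.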